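`C[C@@:6]12C[C@@H](C(F)(F)C(F)(F)F)[C@@H:1]([CH:5]=[N:3]1)[N:9]=[N:4]2`

C6 carries a methyl group and is bonded to the imine nitrogen N3, to the azo nitrogen N4 and to a methylene carbon. C1 is bonded to the azo nitrogen N9, to the imine carbon C5 and to the ring carbon that bears the pentafluoroethyl group. N4 and N9 are joined by a double bond and span the gap between C6 and C1. The step as drawn is `C[C@@:6]12C[C@@H](C(F)(F)C(F)(F)F)[C@@H:1]([CH:5]=[N:3]1)[N:9]=[N:4]2>>C[C:6]1=[N:3][CH:5]=[CH:1][C@H](C(F)(F)C(F)(F)F)C1.[N:9]#[N:4]`.

As drawn, from left to right, this step is a retro-Diels-Alder loss of dinitrogen from the bicyclic adduct of an azine and an alkene.

The two bonds that break are C6-N4 and N9-C1. C6-N3 and C1-C5 each rise to a double bond and C5-N3 drops to a single bond, while N4 and N9 leave as dinitrogen.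

From these structures one would expect a single event for the whole step, with no discrete intermediate. The forecaster argued that stretching C6-N4 would leave an electron deficiency on C6. It reasoned that the methyl group and above all the lone pair on N3 could stabilise that deficiency. C1 should receive weaker help through the imine carbon. The forecaster concluded that C6-N4 would change before N9-C1 along the path.

The forecaster reasoned that the new nitrogen triple bond and the new conjugation would make the loss strongly downhill, so the transition state should be central. It thought the main cost of the barrier would be the loss of two carbon-nitrogen sigma bonds ahead of the new pi system.

Now the path. The setting, unless another is named: electronic energy, B3LYP-D3(BJ)/def2-SVP, the gas phase, with a barrier measured from the minimum at the reactant end of the path. Bond orders are Wiberg bond orders in the IAO basis.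

Start with C6-N4 and N9-C1: the point at 25% of the stretch of the path in which the bonds change has an electronic energy at B3LYP-D3(BJ)/def2-SVP in the gas phase of 7.0 kcal/mol above the minimum at the reactant end of the path, with 1.79 Å for C6-N4 (bond order 0.59), 1.83 Å for N9-C1 (0.59).

Where does the transition state lie? The transition state is reached at 26% of the stretch of the path in which the bonds change. The blind forecast that the transition state would be central does not hold: early or late is judged here by the bond orders: on average the two breaking bonds have come 38% of their way at the transition state (early under 40%, late over 60%), which makes it early; the place on the way, in per cent of the stretch, is a second measure.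

Do C6-N4 and N9-C1 change one after the other? The blind forecast that C6-N4 would change before N9-C1 along the path does not hold: along the path N9-C1 and C6-N4 change together. C6-N4 reaches half of its change at 34% of the stretch of the path in which the bonds change, and N9-C1 reaches half of its change at 33% of that stretch. N9-C1 and C6-N4 are about equally far along at the transition state.

How many stages does the path have? The blind forecast that the path would run in one stage holds: along the path the bonds change in one stage.

How high is the barrier? The calculation gives a 10.3 kcal/mol barrier in electronic energy above the minimum at the reactant end of the path at ωB97M-V/def2-TZVP//B3LYP-D3(BJ)/def2-SVP in the gas phase. Beside it stands a 7.0 kcal/mol barrier in electronic energy above the minimum at the reactant end of the path at B3LYP-D3(BJ)/def2-SVP in the gas phase. The blind forecast of 33.0 kcal/mol for the barrier in electronic energy above the minimum at the reactant end of the path at B3LYP-D3(BJ)/def2-SVP in the gas phase turned out 26.0 kcal/mol too high.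

Further along, the atoms to read are again C6, N4, N9 and C1: the point at 77% of the stretch of the path in which the bonds change has an electronic energy at B3LYP-D3(BJ)/def2-SVP in the gas phase of 14.0 kcal/mol below the minimum at the reactant end of the path, with 2.31 Å for C6-N4 (bond order 0.09), 2.34 Å for N9-C1 (0.10).

At 77% of that stretch the path is not yet at its end: the energy there lies 21.0 kcal/mol above the minimum at the product end of the path. The step has a reaction energy that comes to -35.0 kcal/mol in electronic energy between the minima at the two ends of the path at B3LYP-D3(BJ)/def2-SVP in the gas phase.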